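Start at the reactant end of the path, where every bond is still as drawn on the left of this reaction: `C[N:5]=[N+:4]=[N-:6].COC[C:9](C(=O)OC)=[CH2:2]>>COC[C@:9]1(C(=O)OC)[N:6]=[N:4][N:5](C)[CH2:2]1`. The step drawn here, read from left to right, is a 1,3-dipolar cycloaddition of an azide to an alkene.

What are the two molecules at this end? The first, `C[N:5]=[N+:4]=[N-:6]`, is methyl azide, with a chain of three nitrogens running N5, N4, N6. N5 carries the methyl group. N4, in the middle, bears the formal positive charge. N6, at the open end of the chain, bears the formal negative charge. The second molecule, `COC[C:9](C(=O)OC)=[CH2:2]`, is an alkene, and its double bond is C2-C9.

What sits on the reacting atoms? C2 is a methylene end with two hydrogens. C9 has no hydrogen, and both substituents of the alkene stand on this one carbon: the methoxymethyl group and the methyl ester group, the latter attached through its carbonyl carbon. On the azide side, N5 has its methyl group and N4 as neighbours, while N6 is bonded to N4 alone.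

Which atoms meet? The azide end that carries the methyl group goes to the methylene end, and the open azide end goes to the substituted carbon. So N5-C2 forms and N6-C9 forms, and these are the two new bonds. N5-N4 drops to a single bond. C2-C9 drops to a single bond. N4-N6 is drawn as a double bond on both sides of the reaction.

What stands at the product end? The product is `COC[C@:9]1(C(=O)OC)[N:6]=[N:4][N:5](C)[CH2:2]1`, and it has a ring of five atoms: C9, N6, N4, N5 and C2 in turn. N5 keeps its methyl group and now has single bonds to N4 and C2. C2 is a ring methylene. C9 holds four different neighbours, namely N6, C2, the methoxymethyl group and the ester group, and it is drawn with one configuration. The formal charges of the azide are gone, and the ester and the ether are drawn unchanged.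

What lies between these ends? At the saddle point, the reacting atoms form a ring of five atoms. N5-C2 and N6-C9 form in the same step.

Energies are electronic, at B3LYP-D3(BJ)/def2-SVP in the gas phase, counted from the complex of the two partners; how far a bond has come means the share made of its change in Wiberg bond order between the path's two ends. The barrier comes to 17.4 kcal/mol, the reaction energy to -20.0 kcal/mol. At the saddle point N5-C2 measures 2.04 Å (bond order 0.39) and N6-C9 measures 2.31 Å (bond order 0.27).

34%: so far, on the mean, the two forming bonds have come at the saddle point; over 434 steps of the class, computed alike, the median is 35%, and the middle eight tenths run from 26% to 39%: this step lies inside that span. These steps split at their median reaction energy, -21.0 kcal/mol: the more downhill half has its saddle points at a median of 34%, the other half at 37%: in this class the bonds have come less far at the saddle points of the more downhill steps; this step is of the less downhill half. Three classes, computed alike and ordered by their median reaction energies, each with that median and, behind it, the median of how far the bonds have come at its saddle points: 166 steps of the kind an intramolecular Diels-Alder reaction: -36.3 kcal/mol, 35%; this step's own class, 434 steps: -21.0 kcal/mol, 35%; 284 steps of the kind a four-electron ring opening of a 1-azetine: -6.2 kcal/mol, 46%. A next step of this step's class has 9 points to allow for around the class's median: eight of ten or more of its steps keep within that; less far the more downhill that next step is.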